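`Br/[CH:1]=[CH:3]/[CH:9]=[CH2:2].O=C1OCC[C:7]1=[CH2:6]`

Bromine sits on C1, one end of the diene `[CH2:2]=[CH:9]/[CH:3]=[CH:1]/Br`, and C2 at the other end is a bare methylene. The other partner, `[CH2:6]=[C:7]1CCOC1=O`, is a five-membered ring ester. Its carbonyl carbon is bonded to C7, and C7 carries the methylene C6 by a double bond. The step as drawn is `Br/[CH:1]=[CH:3]/[CH:9]=[CH2:2].O=C1OCC[C:7]1=[CH2:6]>>O=C1OCC[C@@:7]12[C@H:1](Br)[CH:3]=[CH:9][CH2:2][CH2:6]2`.

The step drawn here, read from left to right, is a Diels-Alder reaction.

Which bonds change? The new bonds are C2-C6 and C1-C7, and the reacting atoms form a ring of six atoms in an exo transition state. C9-C3 rises to a double bond, and C6-C7 drops to a single bond. C3-C1 drops to a single bond, as does C2-C9. In the product C7 is shared by two rings, with the bromine-bearing C1 beside it.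

What might the structures promise? The forecaster reasoned that the ester carbonyl would lower the empty orbital of the dienophile and let the diene donate into it. The forecaster thought that the bromine would neither strongly accelerate nor kill the reaction. The forecaster judged the joining of C1 to C7 to be the more demanding pairing. It expected a barrier somewhat above that of a plain diene on a comparable partner. The forecaster reasoned that two pi bonds would become two sigma bonds and that the step would be clearly downhill. It thought that the new quaternary centre would take some of that back.

How high is the barrier? In what follows, energies are given in electronic energy at ωB97M-V/def2-TZVP//B3LYP-D3(BJ)/def2-SVP in the gas phase and a barrier is counted from the separated molecules, unless something else is named. The saddle point stands at a barrier of 17.1 kcal/mol in electronic energy above the separated molecules at ωB97M-V/def2-TZVP//B3LYP-D3(BJ)/def2-SVP in the gas phase. The blind forecast of 21.0 kcal/mol for the barrier in electronic energy above the separated molecules at ωB97M-V/def2-TZVP//B3LYP-D3(BJ)/def2-SVP in the gas phase lies 3.9 kcal/mol over the calculated value.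

Is that the one possible count? The two partners also meet in a complex, a minimum that offers a second starting point. From it the calculation has a barrier of 21.5 kcal/mol in electronic energy above the complex of the two partners at ωB97M-V/def2-TZVP//B3LYP-D3(BJ)/def2-SVP in the gas phase.

How far apart do the two starting points lie? Counted from the complex of the two partners the barrier in electronic energy at B3LYP-D3(BJ)/def2-SVP in the gas phase is 6.5 kcal/mol higher than counted from the separated molecules. Keep basis-set superposition in mind: with a double-zeta basis, partners that sit close use each other's basis functions, so the complex and the saddle point both come out a few kcal/mol too low relative to the separated molecules.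

What does the choice of method do on fixed geometries? The barrier in electronic energy above the separated molecules in the gas phase, always with the saddle point and the minima on both sides as optimised at B3LYP-D3(BJ)/def2-SVP, comes to 9.8 kcal/mol at B3LYP-D3(BJ)/def2-SVP, 21.7 kcal/mol at B3LYP/6-31G(d), 8.2 kcal/mol at PBE0-D3(BJ)/def2-SVP and 17.1 kcal/mol at ωB97M-V/def2-TZVP. Taken one at a time, going from B3LYP-D3(BJ)/def2-SVP to B3LYP/6-31G(d)//B3LYP-D3(BJ)/def2-SVP, in electronic energy in the gas phase, raises the barrier, counted from the separated molecules, by 11.9 kcal/mol. Likewise, going from B3LYP-D3(BJ)/def2-SVP to PBE0-D3(BJ)/def2-SVP//B3LYP-D3(BJ)/def2-SVP, in electronic energy in the gas phase, lowers the barrier, counted from the separated molecules, by 1.6 kcal/mol.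

Where does the step lead? The path ends with a reaction energy of -44.8 kcal/mol in electronic energy between the minima at the two ends of the path at ωB97M-V/def2-TZVP//B3LYP-D3(BJ)/def2-SVP in the gas phase. The geometry's own method gives a reaction energy of -41.4 kcal/mol in electronic energy between the minima at the two ends of the path at B3LYP-D3(BJ)/def2-SVP in the gas phase. The calculation also has a reaction energy of -48.5 kcal/mol in electronic energy between the separate, relaxed molecules of the two sides at ωB97M-V/def2-TZVP//B3LYP-D3(BJ)/def2-SVP in the gas phase. The blind forecast of -36.0 kcal/mol for the reaction energy in electronic energy between the separate, relaxed molecules of the two sides at ωB97M-V/def2-TZVP//B3LYP-D3(BJ)/def2-SVP in the gas phase lies 12.5 kcal/mol over the calculated value.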